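Drawn out, the two reactants are `C=[C:6]([OH:7])[N:9]=[C:5](C)C` and `C=[C:6]([N:9]=[C:5](C)C)[O:7]C`. In each, C6 carries a terminal methylene group, the oxygen O7 and the nitrogen N9. N9 is doubly bonded to C5, and C5 bears two methyl groups. The products are `C=[C:6]=[N:9][C:5](C)(C)[OH:7]` and `C=[C:6]=[N:9][C:5](C)(C)[O:7]C`. Setting reactant beside product, C5-O7 forms and C6-O7 breaks. The four reacting atoms C5, N9, C6 and O7 make up a four-membered ring at the saddle point.

The one change sits directly on O7, the atom that gives up one bond to carbon and takes on another. In the hydrogen member O7 carries a hydrogen, in the methyl member a methyl group. Everything else is identical as drawn.

What would one make of this from the structures alone? The forecaster pictured O7 bridging the two carbons at the saddle point, and it reasoned that the oxygen would have to feed both partial bonds from its lone pairs. The forecaster argued that a methyl group should hand the oxygen some extra electron density, so the bridging arrangement should be better supported. The forecaster thought as well that the hydroxyl hydrogen could lean toward the lone pair on N9 in the reactant, and it reasoned that this contact would be given up at the saddle point. The methoxy compound was expected to have no such help in its reactant. The forecaster judged that the methyl group on oxygen would cost next to nothing against the two methyl groups on C5.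

To put energies on this, what follows is electronic energy at B3LYP-D3/TZVP in the gas phase wherever nothing else is named, with each barrier counted from the reactant as the data set optimised it on its own. The energies are the RGD1 data set's own, at B3LYP-D3/TZVP; the set assigned each saddle point to its reaction with a trained classifier and reports no path followed from any of them at a DFT level; bond orders and charges are ours, at B3LYP-D3(BJ)/def2-SVP on the data set's geometries. On the two barriers: the blind forecast that the methyl member would have the lower barrier holds: the barrier in electronic energy at B3LYP-D3/TZVP in the gas phase (above the reactant as the data set optimised it on its own) for the methyl member, 55.9 kcal/mol, is lower than that for the hydrogen member, 58.1 kcal/mol. From one member to the other, the barrier in electronic energy at B3LYP-D3/TZVP in the gas phase (above the reactant as the data set optimised it on its own) of the methyl member lies 2.2 kcal/mol below that of the hydrogen member. On the size of that gap: the blind forecast of 2.0 kcal/mol for the gap by which the methyl member would lie below the other, both barriers taken in electronic energy at B3LYP-D3/TZVP in the gas phase (above the reactant as the data set optimised it on its own), came out 0.2 kcal/mol too small, which counts as a hit.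

Now the two saddle points. The group sits on O7, and the bonds to ask about are the two that O7 holds to carbon. The calculation gives that C6-O7 at the transition state of the hydrogen member, 1.66 Å, is shorter than C5-O7, 1.75 Å. Likewise, C6-O7 at the transition state of the methyl member, 1.65 Å, is shorter than C5-O7, 1.74 Å. As for position between the two sides, the transition state is central in both members.

For the charges, the charges are IAO charges and the bond orders are of Wiberg's kind, in the IAO basis, at B3LYP-D3(BJ)/def2-SVP on the data set's geometries. Set side by side, the two members are about the same in the C5-O7 distance, the C6-O7 distance, the charge on C5 and the charge on C6, all at the transition state. The oxygen itself is the atom that carries the changed group, and there the charge on O7 at the transition state of the hydrogen member, -0.46 e, is more negative than that at the transition state of the methyl member, -0.32 e. By these charges, the forecaster's expectation that the methyl group would hand the oxygen extra electron density does not hold.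

Finally the product side, where the calculation gives that the reaction energy in electronic energy at B3LYP-D3/TZVP in the gas phase (between the molecules of the two sides, each as the data set optimised it on its own) for the hydrogen member, 9.1 kcal/mol, and that for the methyl member, 9.0 kcal/mol, are about the same.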